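The question is which bonds change in the step `C=[C:1]=[C:5]([C:7](=O)NC)[NH2:9]>>C=[C:1]([C:7](=O)NC)[C-:5]=[NH2+:9]`, and how high its barrier is. In the reactant, C5 bears an amino group through N9 and a methylamide group through its carbonyl carbon C7. C5 is also double-bonded to C1, and C1 is double-bonded to a methylene end that carries two hydrogens. C1 has no other substituent. The reactant is thus an allene with both of its groups on one terminal carbon, and it has no formal charges. One step links this molecule to the product.

What is called its class here: steps of two public data sets, computed anew, whose bonds form, break and change in order between the same elements and in the same pattern as this one's.

Four bonds change, all among the labelled atoms. The carbonyl carbon C7 changes its partner in the chain: C7-C5 breaks and C7-C1 forms, which shifts the methylamide group from one carbon to its neighbour. The carbonyl oxygen and the methylamino nitrogen of that group stay as drawn. C5-N9 rises to a double bond, and C5-C1 drops to a single bond. The bond from C1 to the methylene end stays double. At the saddle point three of the four labelled atoms, C1, C5 and C7, form a ring, and C5-N9, a bond that changes, lies outside it. In the product C1 bears the methylamide group beside its methylene end and C5. C5 now has a formal negative charge and two neighbours, C1 and N9, while N9 has a formal positive charge and keeps its two hydrogens. The two charges cancel, so the molecule carries no net charge.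

Both barriers are electronic energies in the gas phase, counted from the minimum at the reactant end of the path, on geometries from B3LYP-D3(BJ)/def2-SVP. -0.4 kcal/mol: by so much this step's barrier moves from M06-2X/def2-TZVP, 56.0 kcal/mol, to ωB97M-V/def2-TZVP, 55.6 kcal/mol. The class's own record, 116 steps computed alike: a median move of -0.3 kcal/mol, eight of ten from -1.1 kcal/mol to +0.6 kcal/mol: this step lies inside that span. The class's median move, -0.3 kcal/mol, is small: what counts on a next step of this class computed alike is the allowance: the barrier at M06-2X/def2-TZVP with the median added came within 0.9 kcal/mol of the barrier at ωB97M-V/def2-TZVP in eight of ten or more of these steps. For this step too the sum came within the allowance: 55.7 kcal/mol, 0.1 kcal/mol from its barrier at ωB97M-V/def2-TZVP; without the median added the miss is 0.4 kcal/mol; this step is one of the 116 steps counted.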